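What does this small ring look like at the point of no return, and what does it cost to get there?

The step as drawn is `CC[O:1][C@@:9]1(CCOC)[N:2]=[N:3]1>>CC[O:1][C:9]CCOC.[N:2]#[N:3]`. The step drawn here, read from left to right, is a loss of dinitrogen from a diazirine to a carbene.

Start with the left-hand structure. The ring holds three atoms, one carbon and two nitrogens. C9 is the ring carbon, and it carries two substituents: the ethoxy group, attached through O1, and a methoxyethyl chain. Its other two bonds go to N2 and N3, and those two nitrogens are joined to each other by a double bond. On the right, C9 keeps the ethoxy group and the chain, and N2-N3 stands alone as a triple bond. So two bonds must break, C9-N2 and C9-N3, and none forms.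

The open questions come straight from that drawing. Do the two ring bonds stretch alike on the way up? Does the oxygen on C9 take any part? What happens to the charge on C9 as the nitrogens leave? And where does the saddle point lie between the ring and the carbene?

In the optimised ring the calculation has C9-N2 at 1.46 Å at the reactant end of the path and C9-N3 at 1.46 Å. The transition state carries a single imaginary frequency of 501i cm-1. C9-N2 at the transition state, 2.05 Å, is longer than C9-N3, 1.74 Å. In the motion across the top, C9-N2 makes up 58% of the stretching of the two breaking bonds in the imaginary mode, and C9-N3 makes up 42% of the stretching of the two breaking bonds in the imaginary mode.

By bond order is meant the Wiberg bond order in the IAO basis, by charge the IAO charge, at B3LYP-D3(BJ)/def2-SVP. How much of each ring bond remains at this point? The transition state keeps C9-N2 with a bond order of 0.50 at the transition state and C9-N3 with a bond order of 0.66. What of the other two bonds at these atoms? Here the structure has N2-N3 with a bond order of 2.34 and O1-C9 with a bond order of 1.29. On average the two breaking bonds stand at 39% of their change in bond order. The saddle point is early, and the path runs in one stage.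

On the carbon, the charge runs from 0.34 e on C9 at the reactant end of the path to 0.15 e on C9 at the transition state.

Now the cost. The level is ωB97M-V/def2-TZVP//B3LYP-D3(BJ)/def2-SVP in the gas phase, the energies are given in electronic energy and a barrier is counted from the minimum at the reactant end of the path, unless something else is named. The calculation puts the climb at a barrier of 31.8 kcal/mol in electronic energy above the minimum at the reactant end of the path at ωB97M-V/def2-TZVP//B3LYP-D3(BJ)/def2-SVP in the gas phase. Where does the step end? It closes with a reaction energy that comes to 2.5 kcal/mol in electronic energy between the minima at the two ends of the path at ωB97M-V/def2-TZVP//B3LYP-D3(BJ)/def2-SVP in the gas phase.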